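The bonds to be made and broken are read from the labelled reaction `C[C:8](=O)[N:1](N)[CH2:3]CN>>NC/[CH:3]=[N:1]\N.C[CH:8]=O`: C8-H3 forms, and C3-H3 and N1-C8 break. By its class are meant the steps of two public data sets, computed anew, that share its pattern of bonds formed, broken and changed in order between the same elements. The reactant, `C[C:8](=O)[N:1](N)[CH2:3]CN`, is a neutral, open-chain hydrazide. N1 carries no hydrogen as drawn; its three substituents are the acetyl group, bound through C8, an amino group, and a two-carbon chain, bound through C3. C8 is the carbonyl carbon of the acetyl group: besides N1, it bears a methyl group and a doubly bonded oxygen. C3 is a methylene carbon: besides N1, it bears H3, a second hydrogen and an aminomethyl group. The reacting atoms are therefore one hydrogen, the two carbons that flank N1, and N1 itself. In this step H3 passes from C3 to C8, and the loss of N1-C8 parts the one reactant into two molecules. C3-N1 rises to a double bond. The nitrogen-nitrogen bond, the carbon-oxygen double bond, the methyl group and the aminomethyl group stand in neither list of change. One product, `NC/[CH:3]=[N:1]\N`, is a hydrazone whose new feature is the carbon-nitrogen double bond: C3 now bears one hydrogen and the aminomethyl group, and N1 bears the amino group. The other product, `C[CH:8]=O`, is acetaldehyde, in which C8 now bears the former H3 in the position held by N1 in the reactant. At the saddle point, the reacting atoms C3, N1, C8 and H3 form a ring of four atoms. Both barriers are electronic energies in the gas phase, counted from the minimum at the reactant end of the path, on geometries from B3LYP-D3(BJ)/def2-SVP. At B3LYP/def2-SVP this step's barrier is 81.2 kcal/mol, at B3LYP-D3(BJ)/def2-SVP 80.7 kcal/mol: a move by -0.5 kcal/mol. In its class, 86 steps computed alike, the same change comes to -0.3 kcal/mol in the median and to between -0.7 kcal/mol and +0.2 kcal/mol in eight of ten: this step lies inside that span. The class's median move, -0.3 kcal/mol, is small: what counts on a next step of this class computed alike is the allowance: the barrier at B3LYP/def2-SVP with the median added came within 0.5 kcal/mol of the barrier at B3LYP-D3(BJ)/def2-SVP in eight of ten or more of these steps. This step's own sum, 80.9 kcal/mol, misses its barrier at B3LYP-D3(BJ)/def2-SVP by 0.2 kcal/mol: within the allowance; with nothing added the two barriers lie 0.5 kcal/mol apart; this step is itself among the 86 steps counted.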